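`C[C@]1(S(C)(=O)=O)C[C@H:3]2[CH:2]=[N:8][C@@H:9]1[N:4]=[N:1]2>>C[C@]1(S(C)(=O)=O)C[CH:3]=[CH:2][N:8]=[CH:9]1.[N:1]#[N:4]`

`CC(=O)[C@@]1(C)C[C@H:3]2[CH:2]=[N:8][C@@H:9]1[N:4]=[N:1]2>>CC(=O)[C@@]1(C)C[CH:3]=[CH:2][N:8]=[CH:9]1.[N:1]#[N:4]`

The two reactions drawn here belong to one class: read from left to right, each is a retro-Diels-Alder loss of dinitrogen from the bridged adduct of an azine and an alkene or allene.

The single change between the two structures is one substituent: the methylsulfonyl member has a methylsulfonyl group where the acetyl member has an acetyl group. Everything else in the two drawings is the same, and the atom labels carry over. Each reactant is a bridged bicycle, with two bridgehead carbons linked by three two-atom bridges: three six-membered rings. The bridgeheads are C3 and C9. One bridge is N1 and N4, joined by a double bond; another is C2 and N8, also joined by a double bond; the third is a methylene carbon and a quaternary ring carbon. In both members C3-N1 and N4-C9 break, and no new bond joins atoms that were apart. N1-N4 rises to a triple bond, C3-C2 rises to a double bond, C9-N8 rises to a double bond, and N8-C2 drops to a single bond. The changed group stands on the quaternary ring carbon, which also holds a methyl group. That carbon keeps all its own bonds as drawn and is bonded directly to C9, an atom that loses a bond. The group therefore sits next to a reacting atom. The products are dinitrogen and a monocyclic six-membered ring with one ring nitrogen, its quaternary carbon still carrying both substituents.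

All barriers here are electronic energies in the gas phase; either member's barrier starts from the reactant at its lowest located minimum; no structure is optimised anew for either level: the geometries are those of B3LYP-D3(BJ)/def2-SVP; at 1.0 kcal/mol or less a gap counts as too close to call.

For the methylsulfonyl member the barrier at B3LYP-D3(BJ)/def2-SVP is 6.9 kcal/mol, for the acetyl member it is 7.9 kcal/mol: the two lie 1.0 kcal/mol apart, too close to call.

At B3LYP-D3(BJ)/def2-TZVP the calculation gives 4.9 kcal/mol for the methylsulfonyl member and 6.5 kcal/mol for the acetyl member; the methylsulfonyl member's is the lower by 1.6 kcal/mol.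

The change from B3LYP-D3(BJ)/def2-SVP to B3LYP-D3(BJ)/def2-TZVP moves the methylsulfonyl member's barrier by -2.0 kcal/mol and the acetyl member's by -1.4 kcal/mol; taken as the acetyl member's barrier less the methylsulfonyl member's, the gap is +1.0 kcal/mol at B3LYP-D3(BJ)/def2-SVP and +1.6 kcal/mol at B3LYP-D3(BJ)/def2-TZVP, a move of 0.6 kcal/mol.

With 416 pairs of 385 reactions of this class counted, a gap moves by 0.1 kcal/mol in the median where a barrier moves by 1.3 kcal/mol (sizes alone), and by 0.3 kcal/mol or less in eight pairs of ten; of the 71 pairs with a called gap at B3LYP-D3(BJ)/def2-SVP the order is the same at B3LYP-D3(BJ)/def2-TZVP for 55, the other way round for none and too close to call for 16; this pair is one of those counted.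

Turning to a further pair of the class, the estimate of the gap at B3LYP-D3(BJ)/def2-TZVP is the gap at B3LYP-D3(BJ)/def2-SVP, to within 0.3 kcal/mol in eight cases of ten; the barriers themselves move at least twice as far: 1.3 kcal/mol in the median against 0.1 kcal/mol; these numbers are on the change of level alone, not on how true either level is.

Here the gap moves by 0.6 kcal/mol, which is beyond the allowance of 0.3 kcal/mol; the order of the two is too close to call at B3LYP-D3(BJ)/def2-SVP and called at B3LYP-D3(BJ)/def2-TZVP, with the methylsulfonyl member the lower.

How often such an estimate holds was counted on some computed cases of the class; for further cases it may hold less often.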